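A: The forecaster thought of the ring on seeing this reaction: `C(N(C)C)CN(C[C@H]1CCCN(C2Cc3c(C2)cccc3)C1)C(c1nc2[c:2]([cH:6]ccn2c1)[O:3][CH2:7][CH:5]=[CH2:1])=O>>c1c(C(N(C[C@H]2CCCN(C2)C2Cc3c(C2)cccc3)CCN(C)C)=O)nc2n1C=C[C@H:6]([CH2:1][CH:5]=[CH2:7])[C:2]2=[O:3]`. It reasoned that the six-membered ring would give up its aromatic sextet as C6 attacks C1.

B: What did it make of the barrier from that?

A: The forecaster argued that the barrier should resemble that of a simple allyl aryl ether. It reasoned that the loss of the sextet would make that barrier high.

B: Does the fused ring offer any relief?

A: The forecaster judged the ring to be less strongly aromatic than benzene. It reasoned that the bridgehead nitrogen would donate towards C6 and help a little, but it mistook the site: within the six-membered ring that nitrogen donates mainly to the carbons on either side of C6. It expected a barrier slightly below that of the phenyl parent.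

B: And the two bonds at the transition state?

A: The forecaster expected C7-O3 to be stretched further than in an aliphatic allyl vinyl ether because the ring should resist engagement. It expected C1-C6 to be long since the ring carbon should be a reluctant nucleophile.

B: Now the calculation. What is the step, as drawn?

A: In kind, the step is a Claisen shift of an allyl aryl ether. In the reactant O3 joins C2 to the allyl group through C7, and C1 is the terminal methylene. In the product C1-C6 has formed and C7-O3 has broken. O3-C2 rises to a double bond, C5-C7 turns into a double bond, and C1-C5 becomes a single bond.

B: On what footing do the energies stand?

A: Gas-phase electronic energy is meant, measured from the minimum on the reactant side. OrbMol v2 (a neural network potential) yielded both geometries and energies.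

B: How do the two sides compare?

A: The step comes out with a reaction energy of 0.2 kcal/mol from one end of the path to the other.

B: How high is the climb?

A: The reactant faces a barrier of 33.5 kcal/mol, and the blind guess of 34.5 kcal/mol for the barrier came out 1.0 kcal/mol too high. The barrier rests on a single starting conformer.

B: What do the bonds look like at the saddle point?

A: GFN2-xTB supplied the bond orders, of Wiberg's kind. The two bonds named in the drawing show a C1-C6 bond order of 0.32 in the transition structure and a C7-O3 bond order of 0.37. Around the carbonyl carbon the calculation yields an O3-C2 bond order of 1.42 alongside a C2-C6 bond order of 1.27. The allyl unit carries a C5-C7 bond order of 1.43 alongside a C1-C5 bond order of 1.50.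

B: And the lengths?

A: Take the new bond. The computation finds C1-C6 at 1.56 Å at the path's end, against C1-C6 at 2.21 Å in the transition state. The guess of 2.32 Å for C1-C6 proved 0.11 Å too long.

B: The carbon-oxygen bond?

A: The structures show C7-O3 measuring 1.45 Å at the start of the path, against C7-O3 at 2.00 Å at the transition state. The guess of 2.10 Å for C7-O3 turned out 0.10 Å too long. The potential mimics ωB97M-V/def2-TZVPD. A fit to DFT on like steps lowered the energy of the saddle point by three tenths of a kcal/mol.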